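How high is the barrier of the step `C[C:3](=[CH2:9])[C:4](F)=[CH2:5].CCOC[CH:7]=[O:8]>>CCOC[C@@H:7]1[CH2:5][C:4](F)=[C:3](C)[CH2:9][O:8]1` at each level of theory applied to it?

The bonds to make are C5-C7 and C9-O8. C3-C9, C5-C4 and C7-O8 each drop to a single bond, and C4-C3 rises to a double bond. C7 and O8 stay bonded to each other, so the product ring holds C7, C5, C4, C3, C9 and O8, six members as drawn. In that ring, C4 carries the fluorine, C3 the methyl group and C7 the ethoxymethyl group. As drawn, from left to right, this step is a hetero-Diels-Alder reaction of a diene with a heterodienophile.

The saddle point and the minima on both sides were optimised at B3LYP-D3(BJ)/def2-SVP, and every other level is a single point on those geometries. At the saddle point the reacting atoms form a ring of six atoms, and the transition state is endo. Two questions stay open. What does each single point do to the barrier, and how high is the barrier at each level? Unless something else is named, barriers are counted from the separated molecules and given in electronic energy, in the gas phase, at B3LYP-D3(BJ)/def2-SVP.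

Begin with the shifts, taking the two single points that share a functional. Set against B3LYP-D3(BJ)/def2-SVP, M06-2X/6-311+G(d,p)//B3LYP-D3(BJ)/def2-SVP raises the barrier, counted from the separated molecules, by 6.2 kcal/mol; both barriers are in electronic energy in the gas phase. With the basis set changed, set against B3LYP-D3(BJ)/def2-SVP, M06-2X/def2-TZVP//B3LYP-D3(BJ)/def2-SVP raises the barrier, counted from the separated molecules, by 7.5 kcal/mol; both barriers are in electronic energy in the gas phase. For a different functional on the basis set of the geometry's own level, set against B3LYP-D3(BJ)/def2-SVP, PBE0-D3(BJ)/def2-SVP//B3LYP-D3(BJ)/def2-SVP lowers the barrier, counted from the separated molecules, by 1.9 kcal/mol; both barriers are in electronic energy in the gas phase. The remaining single point pairs a further functional with the basis set of the second one, and set against B3LYP-D3(BJ)/def2-SVP, ωB97X-D/def2-TZVP//B3LYP-D3(BJ)/def2-SVP raises the barrier, counted from the separated molecules, by 8.3 kcal/mol; both barriers are in electronic energy in the gas phase.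

Now the barriers themselves, in the same order: the barrier in electronic energy above the separated molecules in the gas phase, always with the saddle point and the minima on both sides as optimised at B3LYP-D3(BJ)/def2-SVP, comes to 16.0 kcal/mol at B3LYP-D3(BJ)/def2-SVP, 22.2 kcal/mol at M06-2X/6-311+G(d,p), 23.5 kcal/mol at M06-2X/def2-TZVP, 14.1 kcal/mol at PBE0-D3(BJ)/def2-SVP and 24.3 kcal/mol at ωB97X-D/def2-TZVP.

What reaction energy belongs to each level? The step from `C=C(C)C(=C)F` and `CCOCC=O` to `CCOC[C@@H]1CC(F)=C(C)CO1` carries a -29.0 kcal/mol reaction energy at B3LYP-D3(BJ)/def2-SVP in the gas phase, in electronic energy, between the separate, relaxed molecules of the two sides. The two single points that share a functional give a -29.3 kcal/mol reaction energy at M06-2X/6-311+G(d,p)//B3LYP-D3(BJ)/def2-SVP in the gas phase, in electronic energy, between the separate, relaxed molecules of the two sides and a -28.6 kcal/mol reaction energy at M06-2X/def2-TZVP//B3LYP-D3(BJ)/def2-SVP in the gas phase, in electronic energy, between the separate, relaxed molecules of the two sides. The calculation closes the series with a -37.6 kcal/mol reaction energy at PBE0-D3(BJ)/def2-SVP//B3LYP-D3(BJ)/def2-SVP in the gas phase, in electronic energy, between the separate, relaxed molecules of the two sides and a -27.2 kcal/mol reaction energy at ωB97X-D/def2-TZVP//B3LYP-D3(BJ)/def2-SVP in the gas phase, in electronic energy, between the separate, relaxed molecules of the two sides.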